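Notes to self on one ring expansion, starting from the drawing. The reactant `N[C:4](=[N+:3]=[CH-:7])[C:8]1(N)[C:9](=O)[NH:5]1` has a three-membered lactam ring made of C8, C9 and N5. C9 carries the carbonyl oxygen, N5 carries a hydrogen, and C8 carries an amino group plus the side chain. That side chain starts at C4, which has its own amino group and is double-bonded to the positively charged N3. N3 is in turn double-bonded to C7, a carbon with one hydrogen and the formal negative charge.

The product `N[c:4]1[n:3][cH:7][c:9](=O)[nH:5][c:8]1N` is a six-membered ring running C4, N3, C7, C9, N5, C8. To get there, C9-C7 forms and C9-C8 breaks, so the carbonyl carbon moves over from C8 to the anionic carbon while staying attached to N5. At the saddle point the reacting atoms form a ring of five atoms. Both amino groups and the carbonyl oxygen stay where they are.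

The saddle point and the minima on both sides were optimised at B3LYP-D3(BJ)/def2-SVP; the other levels are single points on those structures. Questions for this page: how high is the climb out of the reactant minimum, and how much does that number move when the level changes?

Convention before anything numeric: energies are given in electronic energy at B3LYP-D3(BJ)/def2-SVP in the gas phase, unless something else is named, and a barrier is counted from the minimum at the reactant end of the path.

Shifts come ahead of the absolute values. Going to the second level, in electronic energy in the gas phase, the change from B3LYP-D3(BJ)/def2-SVP to M06-2X/def2-TZVP//B3LYP-D3(BJ)/def2-SVP raises the barrier, counted from the minimum at the reactant end of the path, by 1.3 kcal/mol. Going to the third level, in electronic energy in the gas phase, the change from B3LYP-D3(BJ)/def2-SVP to ωB97M-V/def2-TZVP//B3LYP-D3(BJ)/def2-SVP moves the barrier, counted from the minimum at the reactant end of the path, by 0.3 kcal/mol, which counts as about the same.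

Now the barriers themselves, in the same order of levels: keeping the structures of the saddle point and of the minima on both sides as B3LYP-D3(BJ)/def2-SVP gave them, the barrier in electronic energy above the minimum at the reactant end of the path in the gas phase is 13.1 kcal/mol at B3LYP-D3(BJ)/def2-SVP, 14.4 kcal/mol at M06-2X/def2-TZVP and 12.8 kcal/mol at ωB97M-V/def2-TZVP.

What about the energy between the two ends of the path? At the geometry's own level the calculation finds a -94.6 kcal/mol reaction energy in electronic energy between the minima at the two ends of the path at B3LYP-D3(BJ)/def2-SVP in the gas phase. The second level comes out with a -92.0 kcal/mol reaction energy in electronic energy between the minima at the two ends of the path at M06-2X/def2-TZVP//B3LYP-D3(BJ)/def2-SVP in the gas phase. For the third level the computed value is a -92.3 kcal/mol reaction energy in electronic energy between the minima at the two ends of the path at ωB97M-V/def2-TZVP//B3LYP-D3(BJ)/def2-SVP in the gas phase.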